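Six atoms catch the eye in `O=[N+]([O-])c1cccc([C:8]([CH2:3][O:9][CH:6]=[CH2:2])=[CH2:7])c1>>O=[N+]([O-])c1cccc([C:8](=[CH2:3])[CH2:7][CH2:2][CH:6]=[O:9])c1`: C2, C6, O9, C3, C8 and C7. C2 and C6 are the vinyl carbons on O9, O9 is joined to C3, and C3 is joined to C8, which holds the methylene end C7. C8 also bears the aryl ring, and the nitro group stands meta to C8 on that ring. The two ends of the chain, C2 and C7, must bond: C2-C7 forms and O9-C3 breaks. C6-O9 rises to a double bond and C3-C8 rises to a double bond; C2-C6 drops to a single bond and C8-C7 drops to a single bond.

As drawn, from left to right, this step is a Claisen-type [3,3]-sigmatropic rearrangement of an allyl vinyl or allyl aryl ether, sulfide or amine.

The forecaster reasoned that all six atoms would come into one cyclic array. To the forecaster, the substituents would sit almost entirely off the bonds being made and broken. The forecaster argued that the aryl group on C8 would stabilise neither end of the breaking bond and would leave the forming bond alone as well. The meta nitro group was thought to be unable to delocalize into the array, with only a minor inductive effect to offer. From this one would expect a barrier near that of the parent allyl vinyl ether. The forecaster expected a small increment for the aryl group, since that group would have to bend into the cyclic arrangement.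

The path at issue has the boat shape. The forecaster argued that a boat array would suffer eclipsing and a transannular approach between C6 and C8. The forecaster expected this path to lie above the chair path, and that gap should fix its estimate of the barrier. The forecaster thought that a boat transition state would be somewhat stretched overall. The breaking carbon-oxygen bond was expected to be lengthened but still present, and the forming carbon-carbon bond was expected to be still long. The forecaster concluded that the transition state would be central. It reasoned that the bond orders would stand roughly midway.

The calculation locates the saddle point on this boat path, and the distances in the ring of six atoms come next. The bond that must break starts with an O9-C3 distance of 1.42 Å at the reactant end of the path. The optimised structure then has an O9-C3 distance of 1.93 Å at the transition state; the forecast of 1.95 Å for O9-C3 was 0.02 Å too long, which counts as a hit. The new bond ends with a C2-C7 distance of 1.54 Å at the product end of the path. Across the ring the optimised structure has a C2-C7 distance of 2.37 Å at the transition state, and the forecast of 2.25 Å for C2-C7 was 0.12 Å too short, which counts as a hit.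

What does the climb to this structure cost? For the energies of this step, unless the sentence names something else, read every energy as free energy (harmonic, 1 atm) at ωB97M-V/def2-TZVP on geometries from B3LYP-D3(BJ)/def2-SVP in the gas phase and every barrier as measured from the minimum at the reactant end of the path. The overall balance of the step is a reaction energy that comes to -17.7 kcal/mol in free energy (harmonic, 1 atm) between the minima at the two ends of the path at ωB97M-V/def2-TZVP//B3LYP-D3(BJ)/def2-SVP in the gas phase. One set of structures, the saddle point and the minima on both sides as optimised at B3LYP-D3(BJ)/def2-SVP, gives a barrier in free energy (harmonic, 1 atm) above the minimum at the reactant end of the path in the gas phase of 29.0 kcal/mol at B3LYP-D3(BJ)/def2-SVP, 27.7 kcal/mol at B3LYP-D3(BJ)/def2-TZVP, 35.7 kcal/mol at M06-2X/def2-TZVP, 34.6 kcal/mol at ωB97X-D/def2-TZVP and 34.5 kcal/mol at ωB97M-V/def2-TZVP. The blind forecast of 33.0 kcal/mol for the barrier in free energy (harmonic, 1 atm) above the minimum at the reactant end of the path at ωB97M-V/def2-TZVP//B3LYP-D3(BJ)/def2-SVP in the gas phase was 1.5 kcal/mol too low, which counts as a hit.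

The electrons of the ring are the next thing to look at, and here the bond orders are of Wiberg's kind, in the IAO basis and the charges are IAO charges, at B3LYP-D3(BJ)/def2-SVP. The two bonds named in the drawing show C2-C7 with a bond order of 0.32 at the transition state and O9-C3 with a bond order of 0.42. The bonds that turn from single to double show C6-O9 with a bond order of 1.40 and C3-C8 with a bond order of 1.35. The bonds that turn from double to single show C2-C6 with a bond order of 1.51 and C8-C7 with a bond order of 1.47.

Charges on the atoms of the breaking bond come out as a charge of -0.33 e on O9 at the reactant end of the path and then a charge of -0.42 e on O9 at the transition state. For its carbon partner the calculation has a charge of -0.05 e on C3 at the reactant end of the path and then a charge of -0.12 e on C3 at the transition state. The atoms of the forming bond carry a charge of -0.39 e on C2 at the reactant end of the path and then a charge of -0.33 e on C2 at the transition state. Its other end carries a charge of -0.29 e on C7 at the reactant end of the path and then a charge of -0.21 e on C7 at the transition state.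

In terms of progress, C2-C7 stands at 32% of its change in bond order, and O9-C3 stands at 56% of its change in bond order. The two forming and breaking bonds have made 44% of their change in bond order on average, with a synchronicity of 0.73 at the transition state. At the transition state, C2-C7 is less advanced than O9-C3. Over the whole path, along the path the bonds change in one stage. As for where this structure stands on the path, the blind forecast that the transition state would be central holds: the saddle point is central.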